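In `C[C:3]1=[C:9](c2ccncc2)[N:6](C)[C:2](=[O:8])[C:1]1=O>>C[C:3](/[C:9](c1ccncc1)=[N:6]/C)=[C:1]=O.[C-:2]#[O+:8]` two bonds have to break, N6-C2 and C2-C1, and none forms. The ring on the left has five atoms: C1, C2, N6, C9 and C3. C2 carries O8, C1 carries the other carbonyl oxygen, N6 and C3 each carry a methyl group, and C9 carries the pyridine ring.

As drawn, from left to right, this step is a loss of carbon monoxide from a pyrrole-2,3-dione to an imidoylketene.

What is left of the ring once both bonds are gone? C2 departs with O8 as carbon monoxide, and an open chain remains that runs through N6, C9, C3 and C1. N6-C9 rises to a double bond, C1-C3 rises to a double bond, and C3-C9 drops to a single bond. C2-O8 ends as the triple bond of carbon monoxide.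

How high is the saddle point on the way to these two molecules? The saddle point and the minima on both sides were optimised at B3LYP-D3(BJ)/def2-SVP, and every other level named here is a single point on those geometries. The level is B3LYP-D3(BJ)/def2-SVP in the gas phase and the energies are given in electronic energy, unless something else is named; a barrier is counted from the reactant at its lowest located minimum. The calculation finds a barrier in electronic energy above the reactant at its lowest located minimum at B3LYP-D3(BJ)/def2-SVP in the gas phase that comes to 50.0 kcal/mol. For the step as a whole it has a 42.2 kcal/mol reaction energy in electronic energy between the separate, relaxed molecules of the two sides at B3LYP-D3(BJ)/def2-SVP in the gas phase.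

How far does that barrier depend on the level? Take B3LYP/def2-SVP to begin with. This single point returns a barrier in electronic energy above the reactant at its lowest located minimum at B3LYP/def2-SVP//B3LYP-D3(BJ)/def2-SVP in the gas phase that comes to 50.6 kcal/mol. For the two sides of the reaction there is a 38.4 kcal/mol reaction energy in electronic energy between the separate, relaxed molecules of the two sides at B3LYP/def2-SVP//B3LYP-D3(BJ)/def2-SVP in the gas phase. Set against B3LYP-D3(BJ)/def2-SVP, B3LYP/def2-SVP//B3LYP-D3(BJ)/def2-SVP moves the barrier, counted from the reactant at its lowest located minimum, by 0.6 kcal/mol, which counts as about the same, both in electronic energy in the gas phase.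

What comes of a change of basis set? The next single point is B3LYP-D3(BJ)/6-31G(d), and it yields a barrier in electronic energy above the reactant at its lowest located minimum at B3LYP-D3(BJ)/6-31G(d)//B3LYP-D3(BJ)/def2-SVP in the gas phase that comes to 47.2 kcal/mol. Its figure for the two sides is a 39.9 kcal/mol reaction energy in electronic energy between the separate, relaxed molecules of the two sides at B3LYP-D3(BJ)/6-31G(d)//B3LYP-D3(BJ)/def2-SVP in the gas phase. Set against B3LYP-D3(BJ)/def2-SVP, B3LYP-D3(BJ)/6-31G(d)//B3LYP-D3(BJ)/def2-SVP lowers the barrier, counted from the reactant at its lowest located minimum, by 2.7 kcal/mol, both in electronic energy in the gas phase.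

And B3LYP-D3(BJ)/def2-TZVP? Here the calculation arrives at a barrier in electronic energy above the reactant at its lowest located minimum at B3LYP-D3(BJ)/def2-TZVP//B3LYP-D3(BJ)/def2-SVP in the gas phase that comes to 44.7 kcal/mol. The two sides stand at a 32.9 kcal/mol reaction energy in electronic energy between the separate, relaxed molecules of the two sides at B3LYP-D3(BJ)/def2-TZVP//B3LYP-D3(BJ)/def2-SVP in the gas phase. Set against B3LYP-D3(BJ)/def2-SVP, B3LYP-D3(BJ)/def2-TZVP//B3LYP-D3(BJ)/def2-SVP lowers the barrier, counted from the reactant at its lowest located minimum, by 5.2 kcal/mol, both in electronic energy in the gas phase.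

Two levels with another functional remain. What does PBE0-D3(BJ)/def2-SVP make of this saddle point? It comes with a barrier in electronic energy above the reactant at its lowest located minimum at PBE0-D3(BJ)/def2-SVP//B3LYP-D3(BJ)/def2-SVP in the gas phase that comes to 57.8 kcal/mol. The two sides of the reaction appear with a 51.2 kcal/mol reaction energy in electronic energy between the separate, relaxed molecules of the two sides at PBE0-D3(BJ)/def2-SVP//B3LYP-D3(BJ)/def2-SVP in the gas phase. Set against B3LYP-D3(BJ)/def2-SVP, PBE0-D3(BJ)/def2-SVP//B3LYP-D3(BJ)/def2-SVP raises the barrier, counted from the reactant at its lowest located minimum, by 7.8 kcal/mol, both in electronic energy in the gas phase.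

The remaining single point is PBE0-D3(BJ)/def2-TZVP. It brings a barrier in electronic energy above the reactant at its lowest located minimum at PBE0-D3(BJ)/def2-TZVP//B3LYP-D3(BJ)/def2-SVP in the gas phase that comes to 53.0 kcal/mol. For the step as a whole there is a 42.7 kcal/mol reaction energy in electronic energy between the separate, relaxed molecules of the two sides at PBE0-D3(BJ)/def2-TZVP//B3LYP-D3(BJ)/def2-SVP in the gas phase. Set against B3LYP-D3(BJ)/def2-SVP, PBE0-D3(BJ)/def2-TZVP//B3LYP-D3(BJ)/def2-SVP raises the barrier, counted from the reactant at its lowest located minimum, by 3.0 kcal/mol, both in electronic energy in the gas phase.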